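The reactant `[CH2:9]=[CH:7][C@H:6]([O:1][C:8]#[N:3])c1ccncc1` carries three groups on C6: a pyridyl ring, the vinyl group made of C7 and C9, and the cyanate oxygen O1, which is joined through C8 to the terminal nitrogen N3. In the product `[O:1]=[C:8]=[N:3][CH2:9]/[CH:7]=[CH:6]/c1ccncc1` the nitrogen sits on the methylene carbon C9 and the alkene lies next to the pyridyl ring. Reading one drawing against the other, N3-C9 forms and O1-C6 breaks. C6-C7 rises to a double bond, and C7-C9 drops to a single bond. Within the migrating group, C8-O1 rises to a double bond while the triple bond of N3 and C8 is drawn as a double bond in the product. At the transition state the reacting atoms form a ring of six atoms: O1, C8, N3, C9, C7 and C6.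

From the structures alone, the forecaster pictured a single cyclic shift that would pass through no intermediate. The forecaster reasoned that partial positive character at C6 would be spread into the pyridyl ring, and that the oxygen and nitrogen of the cyanate fragment would take up the opposite charge. The climb was therefore expected to be easier than in an all-carbon rearrangement of the same shape. The forecaster thought the cyanate linkage to be richer in energy than the cumulated isocyanate. It reasoned that the new alkene would also be conjugated with the pyridine ring, so the step should release a good deal of energy.

The question of how high the saddle point lies needs a convention: the level is ωB97M-V/def2-TZVP//B3LYP-D3(BJ)/def2-SVP in the gas phase and the energies are given in electronic energy, unless something else is named; a barrier is counted from the reactant at its lowest located minimum. For this rearrangement the calculation finds a barrier in electronic energy above the reactant at its lowest located minimum at ωB97M-V/def2-TZVP//B3LYP-D3(BJ)/def2-SVP in the gas phase that comes to 16.1 kcal/mol. The blind forecast of 21.0 kcal/mol for the barrier in electronic energy above the reactant at its lowest located minimum at ωB97M-V/def2-TZVP//B3LYP-D3(BJ)/def2-SVP in the gas phase was 4.9 kcal/mol too high. Between the two sides the computed result is a reaction energy of -29.3 kcal/mol in electronic energy between the separate, relaxed molecules of the two sides at ωB97M-V/def2-TZVP//B3LYP-D3(BJ)/def2-SVP in the gas phase. On the energy released, the blind forecast of -26.0 kcal/mol for the reaction energy in electronic energy between the separate, relaxed molecules of the two sides at ωB97M-V/def2-TZVP//B3LYP-D3(BJ)/def2-SVP in the gas phase was 3.3 kcal/mol too high.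

The same saddle point can be quoted with other figures when the geometries are kept and the level is changed: the barrier in electronic energy above the reactant at its lowest located minimum in the gas phase, always with the saddle point and the minima on both sides as optimised at B3LYP-D3(BJ)/def2-SVP, comes to 10.7 kcal/mol at B3LYP-D3(BJ)/def2-SVP, 8.1 kcal/mol at B3LYP-D3(BJ)/def2-TZVP, 12.0 kcal/mol at PBE0-D3(BJ)/def2-TZVP, 15.3 kcal/mol at ωB97X-D/def2-TZVP and 16.1 kcal/mol at ωB97M-V/def2-TZVP. Against the level of the geometries themselves, going from B3LYP-D3(BJ)/def2-SVP to B3LYP-D3(BJ)/def2-TZVP//B3LYP-D3(BJ)/def2-SVP, in electronic energy in the gas phase, lowers the barrier, counted from the reactant at its lowest located minimum, by 2.6 kcal/mol. With another functional, going from B3LYP-D3(BJ)/def2-SVP to PBE0-D3(BJ)/def2-TZVP//B3LYP-D3(BJ)/def2-SVP, in electronic energy in the gas phase, raises the barrier, counted from the reactant at its lowest located minimum, by 1.3 kcal/mol. For the third, going from B3LYP-D3(BJ)/def2-SVP to ωB97X-D/def2-TZVP//B3LYP-D3(BJ)/def2-SVP, in electronic energy in the gas phase, raises the barrier, counted from the reactant at its lowest located minimum, by 4.7 kcal/mol.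

The medium remains. For acetonitrile, going from the gas phase to a conductor-like polarizable continuum model of acetonitrile at B3LYP-D3(BJ)/def2-SVP, in electronic energy, lowers the barrier, counted from the reactant at its lowest located minimum, by 2.7 kcal/mol, and going from the gas phase to the SMD (solvation model based on density) continuum model of acetonitrile at B3LYP-D3(BJ)/def2-SVP, in electronic energy, lowers the barrier, counted from the reactant at its lowest located minimum, by 3.5 kcal/mol. For toluene, going from the gas phase to a conductor-like polarizable continuum model of toluene at B3LYP-D3(BJ)/def2-SVP, in electronic energy, lowers the barrier, counted from the reactant at its lowest located minimum, by 1.4 kcal/mol, and going from the gas phase to the SMD (solvation model based on density) continuum model of toluene at B3LYP-D3(BJ)/def2-SVP, in electronic energy, lowers the barrier, counted from the reactant at its lowest located minimum, by 1.9 kcal/mol.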